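I start from the drawing: `O=C1CC[N+:5](=[CH2:3])[N-:6]1.CCO[C:7](C)=[CH2:1]>>CCO[C@@:7]1(C)[CH2:3][N:5]2CCC(=O)[N:6]2[CH2:1]1`. C3 is a bare methylene end, double-bonded to N5. N5 carries the formal plus charge. N6 carries the formal minus charge and sits next to the ring carbonyl. Both nitrogens sit in the ring. On the alkene, C1 is a bare methylene end too. C7 carries an ethoxy group and a methyl group. I read off two new bonds: C3-C7 forms and N6-C1 forms. C3-N5 drops to a single bond, and C7-C1 drops to a single bond.

The step drawn here, read from left to right, is a 1,3-dipolar cycloaddition of an azomethine imine to an alkene.

How high should the climb be? The forecaster reasoned that the reverse pairing would suit this dipole and this alkene better. It reasoned that the nucleophilic end C1 would meet the anionic N6 here, so the orbital match should be worse. It expected less help from charge transfer. The forecaster expected a barrier above that of a well-matched alkene. It thought the reactive dipole should keep that barrier moderate. And the energy of the whole step? The forecaster expected a net release from two new sigma bonds and a restored amide. It thought the lost enol ether conjugation and the new bicyclic ring should take some of that back.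

Now the energies. The level is ωB97M-V/def2-TZVP//B3LYP-D3(BJ)/def2-SVP in the gas phase, the energies are given in electronic energy and a barrier is counted from the separated molecules, unless something else is named. I begin with a barrier that comes to 20.1 kcal/mol above the separated molecules, in electronic energy at ωB97M-V/def2-TZVP//B3LYP-D3(BJ)/def2-SVP in the gas phase. The blind forecast of 19.0 kcal/mol for the barrier in electronic energy above the separated molecules at ωB97M-V/def2-TZVP//B3LYP-D3(BJ)/def2-SVP in the gas phase turned out 1.1 kcal/mol too low, which counts as a hit.

Where do I count from? The separated molecules are one zero. The complex of the two partners is another. From that complex I get a barrier that comes to 25.3 kcal/mol above the complex of the two partners, in electronic energy at ωB97M-V/def2-TZVP//B3LYP-D3(BJ)/def2-SVP in the gas phase. I ask the same question of the method that made the structures. Counted from the complex of the two partners the barrier in electronic energy at B3LYP-D3(BJ)/def2-SVP in the gas phase is 7.4 kcal/mol higher than counted from the separated molecules. The depth of the complex is no sharp number here: in a double-zeta basis close partners borrow each other's basis functions, and that lowers both the complex and the transition state by a few kcal/mol against the separated molecules.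

Next I hold the structures and change the method. Keeping the structures of the saddle point and of the minima on both sides as B3LYP-D3(BJ)/def2-SVP gave them, the barrier in electronic energy above the separated molecules in the gas phase is 14.7 kcal/mol at B3LYP-D3(BJ)/def2-SVP, 15.5 kcal/mol at M06-2X/6-31G(d), 18.1 kcal/mol at PBE0-D3(BJ)/def2-TZVP and 20.1 kcal/mol at ωB97M-V/def2-TZVP. I take the comparisons one at a time. From B3LYP-D3(BJ)/def2-SVP to M06-2X/6-31G(d)//B3LYP-D3(BJ)/def2-SVP the barrier, counted from the separated molecules, moves by 0.8 kcal/mol: the two values count as about the same; both barriers are in electronic energy in the gas phase. I move on to the second one. From B3LYP-D3(BJ)/def2-SVP to PBE0-D3(BJ)/def2-TZVP//B3LYP-D3(BJ)/def2-SVP the barrier, counted from the separated molecules, rises by 3.4 kcal/mol; both barriers are in electronic energy in the gas phase.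

The medium comes last. At B3LYP-D3(BJ)/def2-SVP, in electronic energy, a conductor-like polarizable continuum model of toluene in place of the gas phase raises the barrier, counted from the separated molecules, by 2.9 kcal/mol, and at B3LYP-D3(BJ)/def2-SVP, in electronic energy, the SMD (solvation model based on density) continuum model of toluene in place of the gas phase raises the barrier, counted from the separated molecules, by 2.5 kcal/mol. I swap in the other solvent. At B3LYP-D3(BJ)/def2-SVP, in electronic energy, a conductor-like polarizable continuum model of acetonitrile in place of the gas phase raises the barrier, counted from the separated molecules, by 5.5 kcal/mol, and at B3LYP-D3(BJ)/def2-SVP, in electronic energy, the SMD (solvation model based on density) continuum model of acetonitrile in place of the gas phase raises the barrier, counted from the separated molecules, by 5.0 kcal/mol.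

Now I go to where the step leads. I find a -38.7 kcal/mol reaction energy between the separate, relaxed molecules of the two sides, in electronic energy at ωB97M-V/def2-TZVP//B3LYP-D3(BJ)/def2-SVP in the gas phase. The blind forecast of -33.0 kcal/mol for the reaction energy in electronic energy between the separate, relaxed molecules of the two sides at ωB97M-V/def2-TZVP//B3LYP-D3(BJ)/def2-SVP in the gas phase turned out 5.7 kcal/mol too high. The path shows a -32.2 kcal/mol reaction energy between the minima at the two ends of the path, in electronic energy at ωB97M-V/def2-TZVP//B3LYP-D3(BJ)/def2-SVP in the gas phase. The calculation ends on a -27.8 kcal/mol reaction energy between the minima at the two ends of the path, in electronic energy at B3LYP-D3(BJ)/def2-SVP in the gas phase.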